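Let us begin with the bonds that form and break in this cationic aryl palladium complex of acrylonitrile: `[Pd+:6]<-1<-2(<-[CH:3](C#N)=[CH2:1]1)(<-[P:2](CC[P:5]2(C(C)C)C(C)C)(C(C)C)C(C)C)[c:4]1cc2CCN(C(=O)Nc3cnccc3)c2cc1C(F)(F)F>>[Pd+:6]<-1<-2(<-[P:5](C(C)C)(CC[P:2]2(C(C)C)C(C)C)C(C)C)[C@H:3]([CH2:1][c:4]21cc1c(cc2C(F)(F)F)N(C(=O)Nc2cccnc2)CC1)C#N`. In the drawing C4-C1 forms while Pd6-C1 breaks and Pd6-C4 loosens. The change drawn is an insertion of an alkene into a bond between cationic palladium and an aryl carbon. On the metal we read the aryl carbon C4, the alkene carbons C1 and C3, and both phosphorus atoms. Both energies and geometries stem from OrbMol v2, a neural network potential. At the start Pd6 carries bis(diisopropylphosphino)ethane, and the aryl ring carries a trifluoromethyl group beside C4 and a fused nitrogen ring whose nitrogen bears a urea. The nitrile sits on C3, and C1 is the unsubstituted end of the alkene. The complex is a cation with one charge, computed without a counterion. At the start C4 stands across Pd6 from P5, at the end C3 from P2, and no rearranged form was examined. The alkene starts near the plane of the other ligands, so no turn from an upright form is in the barrier. At the end C4 still fills a site on Pd6, and the drawing gives this looser hold as an arrow.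

The forecaster had the drawing, the kind of step, the method and a note on the starting form, but no number. The forecaster mistakenly credited the cationic metal with making the alkene a weak donor but a good acceptor, a character it owes to its nitrile, and reasoned that the aryl group on Pd6 was well placed to migrate. It judged that P5, opposite C4, weakened the bond to the aryl and helped migration, while the electron-rich phosphorus donors pushed charge into the cyano-bearing alkene and held it firmly. It expected the aryl to go to C1 and palladium to C3, as both bulk and electronics favoured an alpha-cyano alkyl. It took the ortho trifluoromethyl group as a mild brake, through a less nucleophilic aryl and crowding against the isopropyl groups, partly offset by relief of that crowding. It pictured an early to central saddle with a three-centre geometry, the ipso carbon staying bonded as it migrated. It called the step clearly downhill, a carbon-carbon sigma bond replacing a pi bond, with the lost alkene hold and the weak arene contact limiting the gain.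

Now we read the distances at the board, beginning with the bond that forms. C4-C1 is 2.74 Å at the start, 2.07 Å at the saddle point and 1.53 Å at the end. The guess of 2.03 Å for C4-C1 at the saddle point proved 0.04 Å too short. Pd6-C4 is 2.07 Å at the start and 2.15 Å at the saddle, and on Pd6-C4 in the transition state the forecaster said 2.13 Å, which is 0.02 Å too short. Pd6-C1 stands at 2.38 Å at the transition state, against 2.40 Å at the start and 2.73 Å at the end. The alkene carbons come next. Pd6-C3 is 2.15 Å in the transition structure and 2.08 Å at the end, and C3-C1 moves from 1.36 Å through 1.42 Å in the transition structure to 1.53 Å. We finish the geometry with the phosphorus donors. At the start Pd6-P5 is 2.39 Å, at the transition state 2.32 Å, at the end 2.26 Å. At the transition state Pd6-P2 reads 2.31 Å; it is 2.29 Å at the start and 2.36 Å at the end. At the start the angle P5-Pd6-P2 is 85°, at the transition state 85°, at the end 86°.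

OrbMol v2 was fitted to ωB97M-V/def2-TZVPD; a small network taught at this level on like steps corrected its electronic energies. Now we write the energies on the board. Barriers are counted from the starting form, in gas-phase electronic energy. We find a saddle point 7.3 kcal/mol above the start. The barrier comes from one starting conformer. For the barrier the forecast stood at 15.5 kcal/mol, 8.2 kcal/mol too high. The end lies 24.9 kcal/mol below the start, leaving 32.2 kcal/mol for the reverse step. The forecast of -15.0 kcal/mol for end minus start proved 9.9 kcal/mol too high.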